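`CC(C)(C)/[N:6]=[C:8](\C)[N-:9][N+:4]#[C:2]C`

A: Read the drawing. C2 carries a methyl group and N6 carries a tert-butyl group. C8, bonded to N6, carries the other methyl group. N4 holds the formal positive charge beside C2, and N9 holds the formal negative charge between N4 and C8. The whole step is `CC(C)(C)/[N:6]=[C:8](\C)[N-:9][N+:4]#[C:2]C>>CC(C)(C)[n:6]1[c:2](C)[n:4][n:9][c:8]1C`.

B: What must happen to those atoms?

A: C2-N6 forms. The product is drawn with a five-membered ring of C2, N4, N9, C8 and N6, and the tert-butyl group stays on N6.

B: What class of step is that?

A: The step drawn here, read from left to right, is a ring closure of an N-imidoyl nitrile imine to a 4H-1,2,4-triazole.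

B: Where do the structures come from?

A: The saddle point and the minima on both sides were optimised at B3LYP-D3(BJ)/def2-SVP, and every other level is a single point on those geometries.

B: Then two questions stand open. How high is the barrier at that level, and how far does the number differ from level to level?

A: What follows is electronic energy at B3LYP-D3(BJ)/def2-SVP in the gas phase wherever nothing else is named, with each barrier counted from the reactant at its lowest located minimum. The calculation gives a 3.9 kcal/mol barrier in electronic energy above the reactant at its lowest located minimum at B3LYP-D3(BJ)/def2-SVP in the gas phase. The step as a whole carries a reaction energy in electronic energy between the separate, relaxed molecules of the two sides at B3LYP-D3(BJ)/def2-SVP in the gas phase that comes to -53.3 kcal/mol.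

B: Take PBE0-D3(BJ)/def2-SVP next.

A: On those geometries it yields a 4.0 kcal/mol barrier in electronic energy above the reactant at its lowest located minimum at PBE0-D3(BJ)/def2-SVP//B3LYP-D3(BJ)/def2-SVP in the gas phase. Beside it stands a reaction energy in electronic energy between the separate, relaxed molecules of the two sides at PBE0-D3(BJ)/def2-SVP//B3LYP-D3(BJ)/def2-SVP in the gas phase that comes to -58.6 kcal/mol. Set against B3LYP-D3(BJ)/def2-SVP, PBE0-D3(BJ)/def2-SVP//B3LYP-D3(BJ)/def2-SVP moves the barrier, counted from the reactant at its lowest located minimum, by 0.1 kcal/mol, which counts as about the same, both in electronic energy in the gas phase.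

B: Now another basis set, with PBE0-D3(BJ)/def2-TZVP.

A: Here the saddle point lies at a 3.7 kcal/mol barrier in electronic energy above the reactant at its lowest located minimum at PBE0-D3(BJ)/def2-TZVP//B3LYP-D3(BJ)/def2-SVP in the gas phase. The two sides are separated by a reaction energy in electronic energy between the separate, relaxed molecules of the two sides at PBE0-D3(BJ)/def2-TZVP//B3LYP-D3(BJ)/def2-SVP in the gas phase that comes to -58.0 kcal/mol. Set against B3LYP-D3(BJ)/def2-SVP, PBE0-D3(BJ)/def2-TZVP//B3LYP-D3(BJ)/def2-SVP moves the barrier, counted from the reactant at its lowest located minimum, by 0.1 kcal/mol, which counts as about the same, both in electronic energy in the gas phase.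

B: And M06-2X/6-31G(d)?

A: We get a 4.5 kcal/mol barrier in electronic energy above the reactant at its lowest located minimum at M06-2X/6-31G(d)//B3LYP-D3(BJ)/def2-SVP in the gas phase, and for the whole step a reaction energy in electronic energy between the separate, relaxed molecules of the two sides at M06-2X/6-31G(d)//B3LYP-D3(BJ)/def2-SVP in the gas phase that comes to -60.6 kcal/mol. Set against B3LYP-D3(BJ)/def2-SVP, M06-2X/6-31G(d)//B3LYP-D3(BJ)/def2-SVP moves the barrier, counted from the reactant at its lowest located minimum, by 0.6 kcal/mol, which counts as about the same, both in electronic energy in the gas phase.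

B: What about M06-2X/def2-TZVP?

A: On the same geometries the calculation has a 5.0 kcal/mol barrier in electronic energy above the reactant at its lowest located minimum at M06-2X/def2-TZVP//B3LYP-D3(BJ)/def2-SVP in the gas phase. With it comes a reaction energy in electronic energy between the separate, relaxed molecules of the two sides at M06-2X/def2-TZVP//B3LYP-D3(BJ)/def2-SVP in the gas phase that comes to -56.9 kcal/mol. Set against B3LYP-D3(BJ)/def2-SVP, M06-2X/def2-TZVP//B3LYP-D3(BJ)/def2-SVP raises the barrier, counted from the reactant at its lowest located minimum, by 1.1 kcal/mol, both in electronic energy in the gas phase.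

B: One level remains, ωB97X-D/6-311+G(d,p).

A: On the same structures we find a 3.4 kcal/mol barrier in electronic energy above the reactant at its lowest located minimum at ωB97X-D/6-311+G(d,p)//B3LYP-D3(BJ)/def2-SVP in the gas phase. The ring closure as a whole carries a reaction energy in electronic energy between the separate, relaxed molecules of the two sides at ωB97X-D/6-311+G(d,p)//B3LYP-D3(BJ)/def2-SVP in the gas phase that comes to -59.6 kcal/mol. Set against B3LYP-D3(BJ)/def2-SVP, ωB97X-D/6-311+G(d,p)//B3LYP-D3(BJ)/def2-SVP moves the barrier, counted from the reactant at its lowest located minimum, by 0.5 kcal/mol, which counts as about the same, both in electronic energy in the gas phase.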